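`CC[C:6](C)=[N+:8]=[N-:5].C[C:2]#[C:9]Br`

Two bonds have to be made, C6-C9 and N5-C2, in this reaction: `CC[C:6](C)=[N+:8]=[N-:5].C[C:2]#[C:9]Br>>CC[C@@:6]1(C)[N:8]=[N:5][C:2](C)=[C:9]1Br`. As drawn, from left to right, this step is a 1,3-dipolar cycloaddition of a diazo compound to an alkyne.

Take the diazo partner. C6 carries a methyl group and an ethyl group and no hydrogen, and it is double-bonded to N8. N8 is the middle nitrogen and bears the formal positive charge; it is double-bonded in turn to N5, the end nitrogen, which bears the formal negative charge and has no other neighbour. The other partner is a small bromoalkyne: C2 and C9 are joined by a triple bond, C2 carries a methyl group, and C9 carries the bromine. Neither alkyne carbon has a hydrogen on it.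

Now read across the arrow. C6 bonds to C9, the carbon with the bromine, and the end nitrogen N5 bonds to C2, the carbon with the methyl group. In the same step C6-N8 drops to a single bond and C9-C2 drops to a double bond. N8-N5 is drawn as a double bond on both sides of the arrow. Nothing leaves: every atom of both molecules is still there on the right, and no hydrogen moves.

The product has a new five-membered ring of C6, N8, N5, C2 and C9, with no formal charges left. C6 now has four different neighbours, the methyl group, the ethyl group, N8 and C9, and it is drawn with one defined configuration. The bromine stays on C9 and the methyl group on C2, now on a ring double bond.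

The geometries come from B3LYP-D3(BJ)/def2-SVP; the barriers, electronic energies in the gas phase, count from the separated molecules. This step's barrier is 11.6 kcal/mol at M06-2X/def2-TZVP and 9.8 kcal/mol at ωB97M-V/def2-TZVP: it moves by -1.8 kcal/mol. In its class, 226 steps computed alike, the same change comes to -1.9 kcal/mol in the median and to between -2.4 kcal/mol and -1.4 kcal/mol in eight of ten: this step lies inside that span. What to allow for on a next step of this class computed alike: 0.5 kcal/mol around the barrier at M06-2X/def2-TZVP with the class's median added, as in eight of ten or more of these steps. For this step the sum is 9.7 kcal/mol and the barrier at ωB97M-V/def2-TZVP 9.8 kcal/mol: 0.1 kcal/mol apart, within the allowance.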